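The step as drawn is `[OH+]=C([CH:7]=[CH2:9])/[C:5](C(F)(F)F)=[CH:4]/C(F)(F)F>>OC1=[C:5](C(F)(F)F)[C@@H:4](C(F)(F)F)[CH2:9][CH+:7]1`. The step drawn here, read from left to right, is a Nazarov cyclisation.

What sits on and next to the reacting atoms? C9 is a methylene end, bearing two hydrogens, and it is double-bonded to C7, which bears one hydrogen. C4 bears one hydrogen and a trifluoromethyl group, and it is double-bonded to C5, which bears a second trifluoromethyl group. C7 and C5 are both bonded to one central carbon, which has no label. That central carbon is double-bonded to an oxygen carrying a hydrogen.

Where is the charge drawn in the reactant? The reactant is a cation, and its formal positive charge stands on that oxygen. Read along the chain, the carbons run C9, C7, the central carbon, C5, C4.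

Which bonds change? C9-C4 forms, joining the methylene end to the carbon that bears a hydrogen and a trifluoromethyl group. C9-C7 drops to a single bond. C5-C4 drops to a single bond.

What is new in the product? It holds a new five-membered ring of carbon atoms, and C9-C4 closes it. C9 is now a ring methylene. C4 now bears its hydrogen and its trifluoromethyl group as a stereocentre, drawn with a defined configuration. The formal positive charge now stands on C7. The oxygen is a neutral hydroxyl group, and the ring carbon bearing it is drawn double-bonded to C5, which carries its trifluoromethyl group.

On geometries from B3LYP-D3(BJ)/def2-SVP throughout: electronic energies in the gas phase, with barriers from the reactant at its lowest located minimum. The barrier of this step: 16.8 kcal/mol at M06-2X/def2-TZVP; 16.5 kcal/mol at ωB97M-V/def2-TZVP; the move, -0.3 kcal/mol. Among the 133 steps of its class computed alike the median move is -0.7 kcal/mol; between -1.4 kcal/mol and -0.2 kcal/mol lie eight of ten: this step lies inside that span. The barrier at M06-2X/def2-TZVP with the class's median added came within 0.7 kcal/mol of the barrier at ωB97M-V/def2-TZVP in eight of ten or more of these steps: allow for as much on a next step of the class. This step's own sum, 16.1 kcal/mol, misses its barrier at ωB97M-V/def2-TZVP by 0.4 kcal/mol: within the allowance; with nothing added the two barriers lie 0.3 kcal/mol apart; this step is itself among the 133 steps counted.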